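`FC(F)(F)/[CH:7]=[CH:1]/CCC/[CH:8]=[CH:6]/[CH:2]=[CH:9]/F`

Study notes, one step. What the drawing shows: a fluorine sits on C9, a trifluoromethyl group sits on C7, and a chain of three methylene carbons joins C8 to C1. The reaction as drawn: `FC(F)(F)/[CH:7]=[CH:1]/CCC/[CH:8]=[CH:6]/[CH:2]=[CH:9]/F>>FC(F)(F)[C@H:7]1[C@H:9](F)[CH:2]=[CH:6][C@@H:8]2CCC[C@@H:1]21`. As drawn, from left to right, this step is an intramolecular Diels-Alder reaction. Two bonds form, C9-C7 and C8-C1. C2-C6 rises to a double bond. C9-C2 drops to a single bond, C6-C8 drops to a single bond, and C7-C1 drops to a single bond. The drawn product is a six-membered ring fused to a five-membered ring.

From the structures alone, what should happen? The forecaster reasoned that the trifluoromethyl group would make C1 the more electrophilic end of the C7-C1 double bond. It reasoned that the fluorine on C9 would push density toward C8. It also reasoned that the short chain would hold C8 and C1 near one another. C8-C1 should then change before C9-C7. The forecaster expected a single continuous stage with no discrete intermediate. It thought the uneven progress of the two bonds would average out to a central transition state. The forecaster reasoned that the activated double bond and the tether would lower the barrier, while closing the fused five-membered ring would add some cost back.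

Now the path. The level is B3LYP-D3(BJ)/def2-SVP in the gas phase, the energies are given in electronic energy and a barrier is counted from the minimum at the reactant end of the path, unless something else is named. The charges are IAO charges and the bond orders are of Wiberg's kind, in the IAO basis. The bonds to watch are C9-C7 and C8-C1, and the point at 2% of the stretch of the path in which the bonds change has an electronic energy at B3LYP-D3(BJ)/def2-SVP in the gas phase of 10.3 kcal/mol above the minimum at the reactant end of the path, with 2.73 Å for C9-C7 (bond order 0.05), 2.69 Å for C8-C1 (0.05).

Where does the transition state lie? The transition state comes at 47% of the stretch of the path in which the bonds change. The blind forecast that the transition state would be central does not hold: judged by how far the bond changes have come at the transition state, 35% on average (under 40% early, over 60% late), the transition state is early; the per cent of the stretch says where it lies on the way, which is another measure.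

How high is the climb? The calculation puts it at a 24.8 kcal/mol barrier above the minimum at the reactant end of the path, in electronic energy at ωB97M-V/def2-TZVP//B3LYP-D3(BJ)/def2-SVP in the gas phase. Beside it stands a 19.9 kcal/mol barrier above the minimum at the reactant end of the path, in electronic energy at B3LYP-D3(BJ)/def2-SVP in the gas phase. The blind forecast of 22.0 kcal/mol for the barrier in electronic energy above the minimum at the reactant end of the path at B3LYP-D3(BJ)/def2-SVP in the gas phase turned out 2.1 kcal/mol too high.

And do C8-C1 and C9-C7 change together or one after the other? The blind forecast that C8-C1 would change before C9-C7 along the path stays open: the calculation does not settle it. C8-C1 and C9-C7 are about equally far along at the transition state. Per bond, C8-C1 is half changed at 55% of the stretch of the path in which the bonds change, and C9-C7 is half changed at 57% of that stretch. On the number of stages, the blind forecast that the path would run in one stage holds: along the path the bonds change in one stage.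

Back to C9-C7 and C8-C1: the point at 99% of the stretch of the path in which the bonds change has an electronic energy at B3LYP-D3(BJ)/def2-SVP in the gas phase of 18.6 kcal/mol below the minimum at the reactant end of the path, with 1.69 Å for C9-C7 (bond order 0.90), 1.63 Å for C8-C1 (0.94). The path goes on beyond the point at 99% of that stretch: the energy there is still 17.3 kcal/mol above the minimum at the product end of the path. The step comes with a -35.9 kcal/mol reaction energy between the minima at the two ends of the path, in electronic energy at B3LYP-D3(BJ)/def2-SVP in the gas phase.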